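`FC(F)(F)C(F)(F)[C:4](=[CH2:3])[CH2:2][CH2:7][C:6](C(F)(F)C(F)(F)F)=[CH2:1]`

Each of the two alkene units carries a pentafluoroethyl group on its inner carbon: one group sits on C4, the other on C6. C4 is double-bonded to the methylene end C3 and singly bonded to the methylene C2. C6 is double-bonded to the methylene end C1 and singly bonded to the methylene C7. C2 and C7 are joined to each other, so the chain C3, C4, C2, C7, C6, C1 links the two double bonds through a two-carbon bridge. The reaction as drawn is `FC(F)(F)C(F)(F)[C:4](=[CH2:3])[CH2:2][CH2:7][C:6](C(F)(F)C(F)(F)F)=[CH2:1]>>FC(F)(F)C(F)(F)[C:4]([CH2:3][CH2:1][C:6](C(F)(F)C(F)(F)F)=[CH2:7])=[CH2:2]`.

As drawn, from left to right, this step is a Cope rearrangement. The molecules on the two sides of this step are the same, though atoms have changed places: the step is degenerate.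

Reading the drawing, C3-C1 forms and C2-C7 breaks. C3-C4 drops to a single bond and C6-C1 drops to a single bond. C4-C2 rises to a double bond and C7-C6 rises to a double bond. C4 and C6 keep their pentafluoroethyl groups on both sides of the arrow.

From the structures alone, the forecaster reasoned that the identical halves would make the path symmetric about its midpoint. The forecaster concluded that the transition state would sit at that midpoint. The forecaster expected the two bonds to change in concert in a single stage. It argued that the electron-withdrawing fluoroalkyl groups would modestly stabilise the developing centres on C4 and C6. It expected a barrier somewhat below that of the unsubstituted parent hexadiene.

In what follows, unless something else is named, an energy here is an electronic energy at B3LYP-D3(BJ)/def2-SVP in the gas phase and a barrier is counted from the minimum at the reactant end of the path. For the bonds, bond orders are Wiberg bond orders in the IAO basis and charges are IAO charges. The atoms to look at on the climb are C3 and C1 on one side and C2 and C7 on the other: 27% of the way along the stretch of the path in which the bonds change, the electronic energy at B3LYP-D3(BJ)/def2-SVP in the gas phase lies 19.6 kcal/mol above the minimum at the reactant end of the path; C3-C1 measures 2.17 Å (bond order 0.24), C2-C7 measures 1.67 Å (0.86).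

Where does the transition state lie? The transition state lies at 50% of the stretch of the path in which the bonds change. The blind forecast that the transition state would be central holds: the two forming and breaking bonds have made 50% of their change in bond order at the transition state, on average: by that measure (under 40% early, over 60% late) it is central; where it lies on the way, in per cent of the stretch, is another measure. In the calculation, the six reacting atoms form a ring at the transition state, lying roughly as in the chair form of cyclohexane.

How high is the saddle point? The calculation gives a barrier of 31.9 kcal/mol at ωB97M-V/def2-TZVP//B3LYP-D3(BJ)/def2-SVP in the gas phase, in electronic energy, above the minimum at the reactant end of the path. Along the path itself the climb comes out as a barrier of 28.0 kcal/mol at B3LYP-D3(BJ)/def2-SVP in the gas phase, in electronic energy, above the minimum at the reactant end of the path. On the height of the saddle point, the blind forecast of 30.0 kcal/mol for the barrier in electronic energy above the minimum at the reactant end of the path at B3LYP-D3(BJ)/def2-SVP in the gas phase proved 2.0 kcal/mol too high, which counts as a hit.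

The blind forecast that the two bonds would change together along the path is left without a verdict here. Concerning the course of the path, the forecast that the path would run in one stage holds: along the path the bonds change in one stage.

Past the saddle point, the bonds to look at are again C3-C1 and C2-C7: 73% of the way along the stretch of the path in which the bonds change, the electronic energy at B3LYP-D3(BJ)/def2-SVP in the gas phase lies 19.7 kcal/mol above the minimum at the reactant end of the path; C3-C1 measures 1.66 Å (bond order 0.86), C2-C7 measures 2.18 Å (0.23).

At 73% of that stretch the path is not yet at its end: the energy there lies 19.7 kcal/mol above the minimum at the product end of the path. The calculation gives a reaction energy of 0.0 kcal/mol at B3LYP-D3(BJ)/def2-SVP in the gas phase, in electronic energy, between the minima at the two ends of the path.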